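Which bonds have to be made, and which have to change, in `C[C:8](C[CH:1]=[C:3](C)C)=[C:7]=N>>[H]/N=[C:7]1\[C:8]2(C)C[CH:1]2[C:3]1(C)C`? Two bonds form, C8-C1 and C3-C7; C8-C7 drops to a single bond, and C3-C1 drops to a single bond. What do the structures say about the atoms involved? C8 carries a methyl group and a methylene group that leads to C1, C3 carries two methyl groups, and C7 holds the nitrogen. In the drawn product, C7, C8, C1 and C3 make up a four-membered ring, and the methylene group bridges C8 and C1 to close a three-membered ring.

At the saddle point the reacting atoms form a ring of four atoms. That saddle point and the minima on both sides were optimised at B3LYP-D3(BJ)/def2-SVP in the gas phase; M06-2X/def2-TZVP and ωB97M-V/def2-TZVP are single points on those geometries.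

Before trusting any figure for this step, a sceptic has to ask what it is a figure of. How far does the barrier differ when the level differs? How high is it at each level? And how do the two ends of the path stand to each other?

Barriers are counted from the minimum at the reactant end of the path; unless something else is named they are given in electronic energy, in the gas phase, at B3LYP-D3(BJ)/def2-SVP.

Take the shifts before the barriers, in the order of the two single points. For the first of them, set against B3LYP-D3(BJ)/def2-SVP, M06-2X/def2-TZVP//B3LYP-D3(BJ)/def2-SVP raises the barrier, counted from the minimum at the reactant end of the path, by 4.1 kcal/mol, both in electronic energy in the gas phase. For the second, set against B3LYP-D3(BJ)/def2-SVP, ωB97M-V/def2-TZVP//B3LYP-D3(BJ)/def2-SVP raises the barrier, counted from the minimum at the reactant end of the path, by 2.9 kcal/mol, both in electronic energy in the gas phase.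

A shift alone leaves open where the barrier stands. What are the barriers themselves? In the calculation, with the saddle point and the minima on both sides kept as optimised at B3LYP-D3(BJ)/def2-SVP, the barrier in electronic energy above the minimum at the reactant end of the path in the gas phase comes to 37.0 kcal/mol at B3LYP-D3(BJ)/def2-SVP, 41.1 kcal/mol at M06-2X/def2-TZVP and 39.9 kcal/mol at ωB97M-V/def2-TZVP.

One thing remains to be known: what separates the open chain at one end of the path from the two rings at the other? Does the product lie above the reactant or below it, and at which level? The calculation arrives at a reaction energy in electronic energy between the minima at the two ends of the path at B3LYP-D3(BJ)/def2-SVP in the gas phase that comes to 1.2 kcal/mol. The first single point brings a reaction energy in electronic energy between the minima at the two ends of the path at M06-2X/def2-TZVP//B3LYP-D3(BJ)/def2-SVP in the gas phase that comes to -1.5 kcal/mol. The second brings a reaction energy in electronic energy between the minima at the two ends of the path at ωB97M-V/def2-TZVP//B3LYP-D3(BJ)/def2-SVP in the gas phase that comes to -2.7 kcal/mol.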